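What does this selenium compound do when it comes apart, and how high is the barrier?

Let us start with the reactant as drawn, `C[Se@:3](=[O:5])[CH2:2][CH:7]1CCCC1`. Se3 carries three groups: a methyl group, O5 on a double bond, and the methylene carbon C2. No atom bears a formal charge in this drawing, and the drawing marks Se3 as a stereocentre. C2 is bonded to C7, and C7 is a member of a saturated ring of five carbons. C7 carries one hydrogen, H7. Walk along the chain from O5 and you pass Se3, C2 and C7 and arrive at H7. Keep your eye on those atoms.

Now look at the reaction as drawn: `C[Se@:3](=[O:5])[CH2:2][CH:7]1CCCC1>>C[Se:3][OH:5].C1CC[C:7](=[CH2:2])C1`. Two products stand on the right. One is `[CH2:2]=[C:7]1CCCC1`, where the ring carries a methylene end and C7 is joined to C2 by a double bond. The other is `C[Se:3][OH:5]`, where Se3 keeps its methyl group and O5 holds the former H7. The stereocentre mark on Se3 is gone from this product.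

Compare the two sides atom by atom. Two bonds break: H7-C7 and C2-Se3. One bond forms: H7-O5. C7-C2 rises to a double bond, and Se3-O5 drops to a single bond. The methyl group is untouched, and the ring keeps all five of its carbons. All of these changes belong to the same step. At the transition state the reacting atoms form a ring of five atoms: C7, C2, Se3, O5 and H7. Within that ring, H7 is passing from C7 to O5 and C2 is parting from Se3.

No structure was relaxed in a solvent: each number there rests on single points at the gas-phase geometries and is set against the gas phase; energies are electronic, at B3LYP-D3(BJ)/def2-SVP, the barrier counted from the minimum at the reactant end of the path; 0.5 kcal/mol or less counts as about the same. The calculation gives this step a barrier of 18.8 kcal/mol in the gas phase. In the conductor-like model acetonitrile raises the barrier by 3.0 kcal/mol and toluene raises it by 1.5 kcal/mol. In SMD acetonitrile raises the barrier by 2.7 kcal/mol and toluene raises it by 1.2 kcal/mol. For each solvent the two continuum models, the conductor-like one and SMD, give barriers within 0.5 kcal/mol of each other. The charges are IAO charges. The named atoms are, as drawn, the methylene carbon C2, the selenium Se3, its oxygen O5, the ring carbon C7 and its hydrogen H7, and the bonds that change at them are H7-O5, which forms, H7-C7 and C2-Se3, which break, C7-C2, which rises to a double bond, and Se3-O5, which drops to a single bond. At the transition state the named atoms bear 0.49 e less charge, signs aside, than at the reactant end of the path. In every 100 steps computed alike whose named atoms bear over 0.10 e less charge, signs aside, at the transition state, acetonitrile in the conductor-like model lowers the barrier in 31, raises it in 32 and leaves it about the same in 37: this step belongs to the 32 with the higher barrier; in SMD acetonitrile raises this step's barrier. This step's gas-phase barrier is better taken from ωB97M-V/def2-TZVP, which on the same geometries gives 26.6 kcal/mol.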